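`COC[C:5](=[O:7])/[CH:3]=[CH:8]\[O:6][Si:9](C)(C)C`

The question: how high is the barrier of the step below, and how far does that number differ from level to level?

In the reactant, C5 carries the methoxymethyl group and is doubly bonded to the carbonyl oxygen O7. Next to it stands C3, a carbon with one hydrogen, doubly bonded to C8, which also has one hydrogen. C8 bears O6, and O6 bears the trimethylsilyl group through Si9. The two oxygens therefore stand at the ends of a chain of five atoms: O6, C8, C3, C5 and O7. The step as drawn is `COC[C:5](=[O:7])/[CH:3]=[CH:8]\[O:6][Si:9](C)(C)C>>COC/[C:5]([O:7][Si:9](C)(C)C)=[CH:3]/[CH:8]=[O:6]`.

The step drawn here, read from left to right, is a 1,5-shift of a silyl group between the two oxygens of a silyl enol ether of a 1,3-dicarbonyl compound.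

Reading the two sides against each other, O7-Si9 forms and O6-Si9 breaks. C5-C3 rises to a double bond, and C8-O6 rises to a double bond. O7-C5 drops to a single bond, and C3-C8 drops to a single bond. The methoxymethyl group stays on C5 on both sides.

The saddle point and the minima on both sides were optimised at B3LYP-D3(BJ)/def2-SVP; M06-2X/def2-TZVP and ωB97M-V/def2-TZVP are single points on those geometries. How high does the saddle point stand above the reactant at each level? What reaction energy does each level give? How far does each single point stand from the geometry's own level?

Energies are given in electronic energy at B3LYP-D3(BJ)/def2-SVP in the gas phase, unless something else is named, and a barrier is counted from the reactant at its lowest located minimum. For the saddle point between these two structures, the calculation finds a barrier in electronic energy above the reactant at its lowest located minimum at B3LYP-D3(BJ)/def2-SVP in the gas phase that comes to 11.3 kcal/mol. The first of the single points yields a barrier in electronic energy above the reactant at its lowest located minimum at M06-2X/def2-TZVP//B3LYP-D3(BJ)/def2-SVP in the gas phase that comes to 12.5 kcal/mol. The second of the single points brings a barrier in electronic energy above the reactant at its lowest located minimum at ωB97M-V/def2-TZVP//B3LYP-D3(BJ)/def2-SVP in the gas phase that comes to 11.0 kcal/mol.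

Now the two ends of the step. Between reactant and product, the calculation has a 0.4 kcal/mol reaction energy in electronic energy between the separate, relaxed molecules of the two sides at B3LYP-D3(BJ)/def2-SVP in the gas phase. The first single point returns a 0.4 kcal/mol reaction energy in electronic energy between the separate, relaxed molecules of the two sides at M06-2X/def2-TZVP//B3LYP-D3(BJ)/def2-SVP in the gas phase, and the second returns a 0.4 kcal/mol reaction energy in electronic energy between the separate, relaxed molecules of the two sides at ωB97M-V/def2-TZVP//B3LYP-D3(BJ)/def2-SVP in the gas phase.

There remains the distance of each single point from the geometry's own level, taken in the same order. Set against B3LYP-D3(BJ)/def2-SVP, M06-2X/def2-TZVP//B3LYP-D3(BJ)/def2-SVP raises the barrier, counted from the reactant at its lowest located minimum, by 1.1 kcal/mol, both in electronic energy in the gas phase. Set against B3LYP-D3(BJ)/def2-SVP, ωB97M-V/def2-TZVP//B3LYP-D3(BJ)/def2-SVP moves the barrier, counted from the reactant at its lowest located minimum, by 0.3 kcal/mol, which counts as about the same, both in electronic energy in the gas phase.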